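`C[C@H]1[C@H](C=O)[C@@H:1]2[CH:9]=[N:4][C@@:2]1(C)[N:5]=[N:8]2>>C[C@H]1[C@H](C=O)[CH:1]=[CH:9][N:4]=[C:2]1C.[N:8]#[N:5]`

`C[C@@H]1[C@@H](C=O)[C@H:1]2[CH:9]=[N:4][C@:2]1(c1ccccc1)[N:5]=[N:8]2>>C[C@@H]1[C@@H](C=O)[CH:1]=[CH:9][N:4]=[C:2]1c1ccccc1.[N:8]#[N:5]`

One class holds both reactions shown: taken from left to right as drawn, either one is a retro-Diels-Alder loss of dinitrogen from the bridged adduct of an azine and an alkene or allene.

Same in both: the reacting core and its labels. On the left-hand side, the methyl member and the phenyl member each start as one bridged bicycle with bridgeheads C1 and C2. Three two-atom bridges link those bridgeheads: C9 double-bonded to N4, N5 double-bonded to N8, and a pair of saturated ring carbons. The one on C1 carries the aldehyde group, and the one on C2 carries a methyl group.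

On the right-hand side, each member has two molecules. One is a six-membered ring of C1, C9, N4, C2 and the two saturated carbons. The other is dinitrogen, made of N5 and N8.

Two bonds are gone: C2-N5 and N8-C1. That cuts the nitrogen bridge out at both ends. No bond on the right joins atoms that were apart on the left; the rest of the change is in bond order. C1-C9 rises to a double bond. C2-N4 rises to a double bond. C9-N4 drops to a single bond. N5-N8 rises to a triple bond.

The changed group sits on C2: a methyl group in the methyl member, a phenyl group in the phenyl member. That puts it directly on an atom whose bonds change, on both sides. On the left, C2 holds it alongside N4, N5 and a ring carbon. On the right, C2 holds it alongside the ring carbon and double-bonded N4.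

Right-hand side less left-hand side, taken between the separate, relaxed molecules of the two sides: that is either member's reaction energy; lower means further towards the negative; at 1.0 kcal/mol or less apart, two reaction energies are too close to call; the four reaction energies are computed at B3LYP-D3(BJ)/def2-SVP for the gas phase; the same structures, optimised at B3LYP-D3(BJ)/def2-SVP, are used for both kinds of energy, and the harmonic frequencies come from that level; in the free energies the temperature is 298.15 K and each molecule is an ideal gas at 1 atm; one molecule ends as two in both reactions: translation and rotation are gained at the cost of vibration, a gain of entropy that the free energy counts and the electronic energy does not.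

In electronic energy, -33.2 kcal/mol is computed as the reaction energy of the methyl member, -35.6 kcal/mol as that of the phenyl member; the difference comes to 2.4 kcal/mol, and the lower value belongs to the phenyl member.

The methyl member's reaction energy in free energy amounts to -48.3 kcal/mol, the phenyl member's to -50.6 kcal/mol: a difference of 2.3 kcal/mol, and the phenyl member lies lower.

Run the phenyl member's reaction forwards and the methyl member's backwards, on paper: the energy of that exchange is the phenyl member's reaction energy less the methyl member's.

The shifts from electronic energy to free energy are -15.1 kcal/mol (the methyl member) and -15.0 kcal/mol (the phenyl member); with its sign, the difference is -2.4 kcal/mol before and -2.3 kcal/mol after the change, 0.1 kcal/mol apart.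

From 385 reactions of this class 416 pairs were formed and counted: the median sizes are 15.3 kcal/mol for the shift of a reaction energy and 0.2 kcal/mol for the change of a difference; in eight pairs out of ten the change stays at 0.4 kcal/mol or less; a lower member can be named in electronic energy in 191 pairs: in free energy the same member is lower in 174, the other in none, and the call is too close in 17; this pair was itself counted for the class.

If a pair is a new one of this class, the difference in electronic energy serves as the estimate in free energy, to within 0.4 kcal/mol eight times out of ten; the ranking is kept in 174 of 191 ranked pairs; a difference changes by 0.2 kcal/mol in the median, a reaction energy on its own shifts by 15.3 kcal/mol: at least twice as much; the accuracy of the harmonic treatment is not what these counts test.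

Carried over unchanged, this pair's difference would be off by 0.1 kcal/mol, within the 0.4 kcal/mol allowed; the ranking is the same both times: the phenyl member lies lower in electronic energy and in free energy.

How often such an estimate holds was counted on some computed cases of the class; for further cases it may hold less often.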